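Which bonds are made and broken between the labelled atoms in `C/[CH:4]=[C:1](/[C:9](=[OH+])[CH:2]=[CH2:7])[O:3]C>>C[C@@H:4]1[CH2:7][CH+:2][C:9](O)=[C:1]1[O:3]C`? As drawn, from left to right, this step is a Nazarov cyclisation.

One bond has to be made, C7-C4, and no bond breaks. C7-C2 and C1-C4 are double bonds in the reactant, and each drops to a single bond. C2-C9 and C1-O3 are drawn as single bonds on both sides of the arrow.

The reactant is a cation built on an open chain of five carbon atoms, running C4, C1, C9, C2, C7, with one double bond at each end of the chain. C9 stands in the middle. It carries an oxygen atom by a double bond, and that oxygen bears one hydrogen and the formal positive charge. C1 carries O3, the oxygen of a methoxy group. C4 carries a methyl group and one hydrogen, C2 bears one hydrogen, and C7 is a terminal methylene carbon. The two ends of the chain, C4 and C7, are the atoms that become bonded to each other.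

The new bond closes a five-membered ring of carbon atoms: C1, C4, C7, C2 and C9. C4 is now a stereocentre, and C7 is a ring methylene. C2 bears the formal positive charge. C9 bears a neutral hydroxyl group and shares the one double bond of the ring with C1, which still carries O3. Reactant and product are isomers, each a cation with one formal positive charge.

Both barriers count from the reactant at its lowest located minimum, at B3LYP-D3(BJ)/def2-SVP in the gas phase, with geometries and harmonic frequencies of that level; in this class one molecule passes through the saddle point. Vibrations keep half a quantum each even at absolute zero: the zero-point energy; its change on the way to the saddle point goes into the barrier. 16.9 kcal/mol in electronic energy, 16.4 kcal/mol with zero-point energy: a correction of -0.5 kcal/mol. 133 reactions counted for the class: a median correction of -0.8 kcal/mol, four in five between -1.0 kcal/mol and -0.5 kcal/mol. What to try on a further reaction of the class: take off 0.8 kcal/mol, allow a margin of 0.3 kcal/mol; at least four cases in five stayed inside that. For this reaction the median correction gives 16.1 kcal/mol, the computed barrier 16.4 kcal/mol: a gap of 0.3 kcal/mol, inside the margin.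

How often such an estimate holds was counted on some computed cases of the class; for further cases it may hold less often.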